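For the step `O=[C:7]=[CH:6]Br.Fc1cc(F)cc([CH:2]=[O:1])c1>>O=[C:7]1[C@@H:6](Br)[C@@H:2](c2cc(F)cc(F)c2)[O:1]1`, what barrier does it have in two kinds of calculation on one set of geometries, where does the difference between them stand among steps of its class, and what allowance does that give for a next step of the class?

As drawn, from left to right, this step is a [2+2] cycloaddition of a ketene with a carbonyl compound to a beta-lactone.

C6-C2 and C7-O1 are the two bonds that have to be made. No bond breaks outright: C6-C7 drops to a single bond, and C2-O1 drops to a single bond.

One molecule, `O=[C:7]=[CH:6]Br`, is bromoketene. Its backbone runs from the terminal oxygen through C7 to C6, with a double bond on each side of C7. C7 carries no hydrogen and no substituent. C6 bears one hydrogen and one bromine atom.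

The other molecule, `Fc1cc(F)cc([CH:2]=[O:1])c1`, is a benzaldehyde with two fluorine atoms on its ring. In the aldehyde group, C2 is doubly bonded to O1 and bears one hydrogen and the benzene ring. The two fluorine atoms stand meta to the ring carbon that bears C2, one on each side, with a ring carbon carrying hydrogen between them. Neither fluorine stands on C2 or on O1.

In the product, `O=[C:7]1[C@@H:6](Br)[C@@H:2](c2cc(F)cc(F)c2)[O:1]1`, the new bonds close a four-membered ring of C7, C6, C2 and O1. C7 keeps its terminal oxygen as a carbonyl group and now bears O1 in the ring. C6 now bears C2 beside its hydrogen and bromine, and C2 bears O1 beside its hydrogen and the difluorophenyl ring. Both C6 and C2 are stereocentres as drawn.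

On geometries from B3LYP-D3(BJ)/def2-SVP throughout: electronic energies in the gas phase, with barriers from the separated molecules. This step's barrier is 20.8 kcal/mol at B3LYP/def2-SVP and 14.7 kcal/mol at B3LYP-D3(BJ)/def2-SVP: it moves by -6.1 kcal/mol. For that change the class's median is -5.8 kcal/mol over 357 steps computed alike; eight of ten lie between -7.6 kcal/mol and -4.4 kcal/mol; this step lies inside that span. In eight of ten or more of these steps the class's median, added to the barrier at B3LYP/def2-SVP, gave the barrier at B3LYP-D3(BJ)/def2-SVP to within 1.8 kcal/mol: on a next step of the class computed alike allow for that much. For this step too the sum came within the allowance: 15.0 kcal/mol, 0.3 kcal/mol from its barrier at B3LYP-D3(BJ)/def2-SVP.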